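`CC(C)(C)[NH2+:7][BH3-:5].C[N:9]=[CH2:3]`

Study note, groups at the reacting atoms: N7 carries a tert-butyl group, N9 a methyl group, and C3 is a methylene end; the step as drawn is `CC(C)(C)[NH2+:7][BH3-:5].C[N:9]=[CH2:3]>>CC(C)(C)[NH:7][BH2:5].C[NH:9][CH3:3]`. The step drawn here, read from left to right, is a transfer of two hydrogens from an amine borane to an imine. The amine borane is `[BH3-:5][NH2+:7]C(C)(C)C`: N7 holds H7 and another hydrogen and bears the formal plus charge, while B5, bonded to N7, holds H5 and two other hydrogens and bears the formal minus charge. The imine is `[CH2:3]=[N:9]C`, with a double bond between C3 and N9. On the product side stand `[BH2:5][NH:7]C(C)(C)C`, with no formal charges, one hydrogen on N7 and two on B5, and the amine `C[NH:9][CH3:3]`, where N9 holds the former H7 and two methyl groups, C3 being one of them. New are H7-N9 and H5-C3; gone are H7-N7 and B5-H5. C3-N9 drops to a single bond. The comparison is of electronic energies in the gas phase; the two levels differ in how the energy is computed, not in the structures: the geometries are those of B3LYP-D3(BJ)/def2-SVP; a reaction energy is the difference between the separate, relaxed molecules of the two sides. This step's reaction energy is -29.3 kcal/mol at M06-2X/def2-TZVP and -28.2 kcal/mol at ωB97M-V/def2-TZVP: the reaction energy shifts by +1.1 kcal/mol. For this class (127 counted steps), the median shift is +1.2 kcal/mol, with eight of ten between +0.8 kcal/mol and +1.6 kcal/mol; among those counted, this step lies inside that span. On a further step of the class, add 1.2 kcal/mol to the value at M06-2X/def2-TZVP, and the result estimates that step's reaction energy at ωB97M-V/def2-TZVP, with a margin of 0.4 kcal/mol (how far that span reaches from its median); the margin is on the shift between the two levels alone, not on how accurate either level is. Applied to this step, the rule turns -29.3 kcal/mol into -28.1 kcal/mol (plus 1.2 kcal/mol), where ωB97M-V/def2-TZVP gives -28.2 kcal/mol; the two values lie 0.1 kcal/mol apart, inside the margin.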